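The groups on and next to the reacting atoms can be read from the reaction as drawn, `C/[N:1]=[C:7](\C)[O:4][c:3]1ccccc1C1CC1>>C[N:1]([C:7](C)=[O:4])[c:3]1ccccc1C1CC1`. As drawn, from left to right, this step is a Chapman rearrangement. In the reactant, N1 carries a methyl group and is joined by a double bond to C7. C7 carries a second methyl group and a single bond to O4, and so this one carbon holds a methyl group, a nitrogen and an oxygen. The drawing places the methyl group on N1 on the same side of that double bond as the methyl group on C7, and across from O4. O4 links C7 to C3, a carbon of the benzene ring. The ring carbon next to C3 carries a cyclopropyl group, a three-membered carbon ring attached through one of its carbons, and the other four ring positions carry hydrogen. Both molecules are drawn neutral, with no formal charges. The bonds that change all lie among the four labelled atoms. C3-N1 forms and C3-O4 breaks, and the aryl ring passes from oxygen to nitrogen. O4-C7 rises to a double bond, and C7-N1 drops to a single bond. The product, `C[C:7](=[O:4])[N:1](C)[c:3]1ccccc1C1CC1`, is a tertiary amide: N1 now bears its methyl group, the carbonyl carbon C7 and the aryl ring at C3, and C7 bears the carbonyl oxygen O4 and its methyl group. The cyclopropyl group stands on the ring carbon next to C3 on both sides of the arrow, with its three-membered ring intact as drawn. Electronic energies in the gas phase, barriers from the reactant at its lowest located minimum; both levels on geometries from B3LYP-D3(BJ)/def2-SVP. This step's barrier reads 41.2 kcal/mol at B3LYP/def2-SVP and 41.3 kcal/mol at B3LYP-D3(BJ)/def2-SVP, a move by +0.1 kcal/mol. Over 117 steps of the class, computed alike, that change has a median of -0.3 kcal/mol; its middle eight tenths run from -1.6 kcal/mol to +0.2 kcal/mol: this step lies inside that span. A small median move, -0.3 kcal/mol: what counts on a next step of this class computed alike is the allowance, 1.3 kcal/mol around the barrier at B3LYP/def2-SVP with the median added: it held in eight of ten or more of these steps. This step's own sum, 40.9 kcal/mol, misses its barrier at B3LYP-D3(BJ)/def2-SVP by 0.4 kcal/mol: within the allowance; taken as it is, the barrier at B3LYP/def2-SVP misses that at B3LYP-D3(BJ)/def2-SVP by 0.1 kcal/mol; this step is itself among the 117 steps counted.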